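Let us write up the step and mark the bonds to be made and broken: `C[C:5](=[NH:3])[O:1][CH2:9]/[CH:2]=[CH:6]/c1ccccc1Cl>>C[C:5]([NH:3][C@@H:6](c1ccccc1Cl)[CH:2]=[CH2:9])=[O:1]`. N3-C6 forms and O1-C9 breaks. The step drawn here, read from left to right, is a [3,3]-sigmatropic rearrangement of an allylic imidate to an amide (the Overman type).

Now we read the left side slowly. C5 carries a methyl group, a double bond to N3 and a single bond to O1. O1 is joined to C9, C9 is joined to C2, and C2 has a double bond to C6, which bears the chlorinated benzene ring. On the right side, N3 is bonded to C6. C5-O1 rises to a double bond and N3-C5 drops to a single bond. C9-C2 rises to a double bond and C2-C6 drops to a single bond. At the saddle point, the reacting atoms N3, C5, O1, C9, C2 and C6 form a ring of six atoms, in a chair.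

We take the saddle point and the minima on both sides as optimised at B3LYP-D3(BJ)/def2-SVP. Each other level is a single point on those geometries. So we have two questions for the board. How high is the saddle point at each level? And how far apart do the levels put the two ends of the path?

Here the level is B3LYP-D3(BJ)/def2-SVP in the gas phase, energies are told in electronic energy and a barrier is measured from the reactant at its lowest located minimum, save where something else is named. We begin at the level of the geometry, where the calculation finds a 36.1 kcal/mol barrier at B3LYP-D3(BJ)/def2-SVP in the gas phase, in electronic energy, above the reactant at its lowest located minimum. The first single point brings a 44.8 kcal/mol barrier at M06-2X/6-31G(d)//B3LYP-D3(BJ)/def2-SVP in the gas phase, in electronic energy, above the reactant at its lowest located minimum. The second brings a 41.3 kcal/mol barrier at ωB97M-V/def2-TZVP//B3LYP-D3(BJ)/def2-SVP in the gas phase, in electronic energy, above the reactant at its lowest located minimum.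

Now we turn to the product end of the path. At the level of the geometry, we write down a reaction energy of -15.4 kcal/mol at B3LYP-D3(BJ)/def2-SVP in the gas phase, in electronic energy, between the reactant and the product, each at its lowest located minimum. Beside it goes a reaction energy of -12.0 kcal/mol at M06-2X/6-31G(d)//B3LYP-D3(BJ)/def2-SVP in the gas phase, in electronic energy, between the reactant and the product, each at its lowest located minimum. The third entry on the board is a reaction energy of -14.2 kcal/mol at ωB97M-V/def2-TZVP//B3LYP-D3(BJ)/def2-SVP in the gas phase, in electronic energy, between the reactant and the product, each at its lowest located minimum.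

Back to the saddle point, and we take the levels in the same order, each against the level of the geometry. Going from B3LYP-D3(BJ)/def2-SVP to M06-2X/6-31G(d)//B3LYP-D3(BJ)/def2-SVP, in electronic energy in the gas phase, raises the barrier, counted from the reactant at its lowest located minimum, by 8.7 kcal/mol. Going from B3LYP-D3(BJ)/def2-SVP to ωB97M-V/def2-TZVP//B3LYP-D3(BJ)/def2-SVP, in electronic energy in the gas phase, raises the barrier, counted from the reactant at its lowest located minimum, by 5.2 kcal/mol.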